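`CC[c:5]1o[cH:3][cH:2][cH:7]1.N#C/[CH:1]=[CH:4]/C#N`

Two bonds have to be made: C5-C1 forms and C3-C4 forms. Nothing is marked as breaking. I write the whole step down to keep the labels straight: `CC[c:5]1o[cH:3][cH:2][cH:7]1.N#C/[CH:1]=[CH:4]/C#N>>CC[C@:5]12O[C@H:3]([CH:2]=[CH:7]1)[C@@H:4](C#N)[C@@H:1]2C#N`.

I start with the furan, `CC[c:5]1o[cH:3][cH:2][cH:7]1`. C5 carries the ethyl group and is bonded to the ring oxygen. C3 is the other carbon next to that oxygen, and it carries a hydrogen. C7 and C2 lie between them. The partner is `N#C/[CH:1]=[CH:4]/C#N`, with one cyano group on C1 and one on C4.

Now the remaining bonds. C5-C7 drops to a single bond. C2-C3 drops to a single bond. C1-C4 drops to a single bond. C7-C2 rises to a double bond. The product is `CC[C@@:5]12[CH:7]=[CH:2][C@@H:3](O1)[C@@H:4](C#N)[C@@H:1]2C#N`, with the oxygen bridging C5 and C3.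

At the saddle point the reacting atoms C5, C7, C2, C3, C4 and C1 form a ring of six atoms. I commit to that picture and move on.

The saddle point and the minima on both sides were optimised at B3LYP-D3(BJ)/def2-SVP. Every other level here is a single point on those geometries. How high is the barrier at the geometry's own level? What does going to each of the other levels do to it?

I need a convention before any energy: energies are given in electronic energy at B3LYP-D3(BJ)/def2-SVP in the gas phase, unless something else is named, and a barrier is counted from the separated molecules.

The shifts come before the barriers. I take the other levels by name, one after another. I begin with the step to the triple-zeta single point: in electronic energy in the gas phase, the change from B3LYP-D3(BJ)/def2-SVP to M06-2X/def2-TZVP//B3LYP-D3(BJ)/def2-SVP raises the barrier, counted from the separated molecules, by 2.1 kcal/mol. Next level: in electronic energy in the gas phase, the change from B3LYP-D3(BJ)/def2-SVP to PBE0-D3(BJ)/def2-TZVP//B3LYP-D3(BJ)/def2-SVP lowers the barrier, counted from the separated molecules, by 2.2 kcal/mol. Then the third one: in electronic energy in the gas phase, the change from B3LYP-D3(BJ)/def2-SVP to ωB97X-D/def2-SVP//B3LYP-D3(BJ)/def2-SVP moves the barrier, counted from the separated molecules, by 0.5 kcal/mol, which counts as about the same.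

Now the barriers themselves, in the same order. At the geometry's own level the calculation finds a barrier of 11.3 kcal/mol in electronic energy above the separated molecules at B3LYP-D3(BJ)/def2-SVP in the gas phase. The single point that comes next has a barrier of 13.4 kcal/mol in electronic energy above the separated molecules at M06-2X/def2-TZVP//B3LYP-D3(BJ)/def2-SVP in the gas phase. After it I note a barrier of 9.1 kcal/mol in electronic energy above the separated molecules at PBE0-D3(BJ)/def2-TZVP//B3LYP-D3(BJ)/def2-SVP in the gas phase. The final entry is a barrier of 11.8 kcal/mol in electronic energy above the separated molecules at ωB97X-D/def2-SVP//B3LYP-D3(BJ)/def2-SVP in the gas phase.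

What remains is the energy of the step from one side to the other, level by level. I begin with a reaction energy of -10.0 kcal/mol in electronic energy between the separate, relaxed molecules of the two sides at B3LYP-D3(BJ)/def2-SVP in the gas phase. Next stands a reaction energy of -12.8 kcal/mol in electronic energy between the separate, relaxed molecules of the two sides at M06-2X/def2-TZVP//B3LYP-D3(BJ)/def2-SVP in the gas phase. Then comes a reaction energy of -16.4 kcal/mol in electronic energy between the separate, relaxed molecules of the two sides at PBE0-D3(BJ)/def2-TZVP//B3LYP-D3(BJ)/def2-SVP in the gas phase. The series closes with a reaction energy of -17.1 kcal/mol in electronic energy between the separate, relaxed molecules of the two sides at ωB97X-D/def2-SVP//B3LYP-D3(BJ)/def2-SVP in the gas phase.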